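Notes to self on the diazo plus alkyne ring closure. The forecaster thought first of a three-atom unit adding across a triple bond through one cyclic transition state. That much can be read off the drawing: `COC(=O)[C:1](C#N)=[N+:7]=[N-:9].C[C:5]#[C:4]C(F)(F)F>>COC(=O)[C@@:1]1(C#N)[N:7]=[N:9][C:4](C(F)(F)F)=[C:5]1C`. For the names used below, partner A is `COC(=O)[C:1](C#N)=[N+:7]=[N-:9]`, which bears C1, N7 and N9, and partner B is `C[C:5]#[C:4]C(F)(F)F`, which bears C4 and C5. C1 carries a methyl ester group and a cyano group. C4 carries the trifluoromethyl group, and C5 carries a methyl group. Two bonds form, C1-C5 and N9-C4, and they close a five-membered ring in the product. In the drawing the C5-C4 triple bond becomes the ring's double bond, and the C1-N7 double bond becomes a single bond.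

Now the reasoning behind the guesses, kept short. The forecaster reasoned that the ester and cyano groups would pull electron density off C1 and weaken its nucleophilic character. It reasoned that the trifluoromethyl group would make the triple bond electron-poor too. The forecaster concluded that the frontier orbitals would be poorly paired in either direction, so the barrier was expected to exceed that of a plain diazo ester adding to a simple alkyne. On the geometry, the forecaster expected the two new bonds to be unequal. It thought that the carbon terminus would be the more polarizable one, so the carbon-carbon contact should be the tighter of the two. The nitrogen-carbon contact to the carbon bearing the trifluoromethyl group was expected to stay longer. On the position of the saddle point, the forecaster reasoned from its expected barrier and an expected exothermic ring closure that the transition state should sit midway.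

On to what the calculation has. Geometry comes before energy in these notes. The reacting atoms form a ring of five atoms at the saddle point, with the ester carbonyl group s-trans to the C1-N7 bond, and the path runs in one stage. For the carbon-carbon contact the optimised structure has C1-C5 at 2.32 Å at the transition state. The forecast of 2.25 Å for C1-C5 is 0.07 Å shorter than the calculated value and counts as a hit. For reference, the same contact ends as C1-C5 at 1.51 Å at the product end of the path. The other contact, nitrogen to carbon, comes out as N9-C4 at 2.11 Å at the transition state. About that distance: the forecast of 2.50 Å for N9-C4 is 0.39 Å longer than the calculated value. The guess that the carbon-carbon contact would be the tighter one does not hold. In the closed ring the calculation has N9-C4 at 1.42 Å at the product end of the path.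

The orbital side is worth writing down as well. Partner A has the HOMO of partner A at -7.4 eV at B3LYP-D3(BJ)/def2-SVP and the LUMO of partner A at -2.9 eV at B3LYP-D3(BJ)/def2-SVP. Partner B has the HOMO of partner B at -8.2 eV at B3LYP-D3(BJ)/def2-SVP and the LUMO of partner B at 0.1 eV at B3LYP-D3(BJ)/def2-SVP. Set against each other, the gap from the HOMO of partner A to the LUMO of partner B at B3LYP-D3(BJ)/def2-SVP, 7.5 eV, is larger than the gap from the HOMO of partner B to the LUMO of partner A at B3LYP-D3(BJ)/def2-SVP, 5.3 eV.

Next, the energy. A convention to fix once: unless something else is named, an energy here is an electronic energy at ωB97M-V/def2-TZVP on geometries from B3LYP-D3(BJ)/def2-SVP in the gas phase, and a barrier is counted from the complex of the two partners. The minima at the ends of the path are linked by a reaction energy in electronic energy between the minima at the two ends of the path at ωB97M-V/def2-TZVP//B3LYP-D3(BJ)/def2-SVP in the gas phase that comes to -34.5 kcal/mol. The climb to the saddle point is a barrier of 27.7 kcal/mol in electronic energy above the complex of the two partners at ωB97M-V/def2-TZVP//B3LYP-D3(BJ)/def2-SVP in the gas phase. Against this number, the blind forecast of 27.0 kcal/mol for the barrier in electronic energy above the complex of the two partners at ωB97M-V/def2-TZVP//B3LYP-D3(BJ)/def2-SVP in the gas phase lies 0.7 kcal/mol under the calculated value and counts as a hit.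

What remains is how much bonding is in place at the saddle point. Definitions for this part: charges are IAO charges and bond orders are Wiberg bond orders in the IAO basis, at B3LYP-D3(BJ)/def2-SVP. The charge split between the fragments is a net charge of 0.01 e on partner A at the transition state and a net charge of -0.01 e on partner B at the transition state. For the new bonds, the bond order of N9-C4 at the transition state, 0.33, is larger than that of C1-C5, 0.27. The three bonds inside the partners stand at a bond order of 1.17 for C1-N7 at the transition state, a bond order of 2.40 for C5-C4 and a bond order of 2.31 for N7-N9. Expressed as progress, C1-C5 has covered 28% of the way to its product bond order, and N9-C4 has covered 31% of the way to its product bond order. The calculation also reports a synchronicity of 0.95 at the transition state. On average the two forming bonds stand at 29% of their change in bond order at the transition state. Where the saddle point lies along the path: the blind forecast that the transition state would be central does not hold: this is an early transition state.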